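Student: What does this rearrangement do, and how high is its barrier?

Tutor: Start with the groups on the reacting atoms in `[H]/N=[C:1](\C)[C:9](C)(C)[C-:2]=[NH2+:8]>>[H]/N=[C:1](\C)[C:2]([NH2:8])=[C:9](C)C`. C1 carries a methyl group and a double bond to an imine nitrogen, and its remaining single bond runs to C9. C9 is a quaternary carbon: it bears two methyl groups and is bonded to both C1 and C2. C2 has no hydrogen; it carries a formal negative charge and a double bond to N8, and N8 has two hydrogens and the formal positive charge. A carbon-carbon bond forms, a carbon-carbon bond breaks, a carbon-carbon single bond becomes a double bond and a carbon-nitrogen double bond becomes a single bond: this step and the other members of its class, steps that start from one molecule, taken from a public data set and computed anew, share this pattern of bonds. Membership goes by the changing bonds and by which of them share an atom, not by what else the molecule bears; the largest member has 10 non-hydrogen atoms.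

In this step C1 shifts from C9 to the neighbouring carbon, taking its methyl group and its imine nitrogen along. The C1-C9 bond breaks and C2-C1 forms as a new bond. C2-N8 drops to a single bond, and C2-C9 rises to a double bond. At the saddle point, three of the four labelled atoms form a ring, and the other labelled atom lies outside it. The product is neutral as drawn: C2 now bears C1, the amino group of N8 and the double bond to C9, whose other two bonds go to the methyl groups.

Gas phase, electronic energies, barriers from the minimum at the reactant end of the path; the geometries come from B3LYP-D3(BJ)/def2-SVP. This step's barrier is 27.3 kcal/mol at B3LYP-D3(BJ)/def2-SVP and 31.2 kcal/mol at ωB97M-V/def2-TZVP: it moves by +3.9 kcal/mol. Eight of ten of the 137 steps of its class computed alike show a move between +1.8 kcal/mol and +5.4 kcal/mol, with a median of +3.5 kcal/mol: this step lies inside that span. For a next step of this class computed alike, add the class's median to its barrier at B3LYP-D3(BJ)/def2-SVP and allow 1.9 kcal/mol either way for the barrier at ωB97M-V/def2-TZVP: it held in eight of ten or more of these steps. Left as it stands, this step's 27.3 kcal/mol at B3LYP-D3(BJ)/def2-SVP lies 3.9 kcal/mol from its barrier at ωB97M-V/def2-TZVP; adding the median gives 30.8 kcal/mol and leaves 0.4 kcal/mol: within the allowance. The 137 steps counted include this step.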